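How high is the barrier of the step `Clc1ccccc1[N:9]=[N+:4]=[N-:1].C[C:2]#[CH:8]>>C[c:2]1[n:1][n:4][n:9](-c2ccccc2Cl)[cH:8]1`, how long are N9-C8 and N1-C2 at the transition state, and where along the path does that transition state stand?

The forecaster reasoned that neither molecule would give the other much electronic push. The step drawn here, read from left to right, is a 1,3-dipolar cycloaddition of an azide to an alkyne. Partner A is `[N-:1]=[N+:4]=[N:9]c1ccccc1Cl`, which bears N1, N4 and N9, and partner B is `[CH:8]#[C:2]C`, which bears C2 and C8. In partner A the chain of N9, N4 and N1 is attached through N9 to a benzene ring, and that ring bears a chlorine atom ortho to N9. In partner B, C2 bears the methyl group and C8 bears a hydrogen. Two bonds form, N9-C8 and N1-C2. The new ring of the product has five atoms.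

The forecaster reasoned that the reaction would demand bending of the linear azide chain of partner A and considerable distortion of partner B. The forecaster expected the barrier above the weakly bound complex to carry that cost. For the two forming bonds, the forecaster reasoned that the terminal nitrogen N1 would carry the larger frontier-orbital coefficient. The forecaster thought that N1 would also be the less hindered end. The ortho-chlorophenyl group on N9 was thought to twist and impede the approach of C8. N1-C2 should therefore be the shorter of the two forming bonds at the transition state, with both still well over the length of a finished bond. The forecaster pictured the azide chain clearly bent and partner B partly bent at that point. The forecaster judged that the transition state would sit at the midpoint of the path.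

Now to the calculated structure. The saddle point comes with a single imaginary frequency of 410i cm-1, and the path has a single stage. In the optimised geometry the calculation has N9-C8 measuring 2.19 Å at the transition state; the forecast of 2.30 Å for N9-C8 was 0.11 Å too long, which counts as a hit. At the other end of partner A the geometry shows N1-C2 measuring 2.15 Å. The forecast of 2.15 Å for N1-C2 was exactly right, which counts as a hit. N9-C8 at the transition state, 2.19 Å, is longer than N1-C2, 2.15 Å. The ring of the product closes with N9-C8 measuring 1.37 Å at the product end of the path and N1-C2 measuring 1.37 Å.

A distance alone gives no scale for how far each bond has come. For that question, the bond orders are of Wiberg's kind, in the IAO basis and the charges are IAO charges, at B3LYP-D3(BJ)/def2-SVP. At the saddle point the calculation shows N9-C8 with a bond order of 0.27 at the transition state and N1-C2 with a bond order of 0.31. The bonds that the two partners bring along appear with N4-N1 with a bond order of 2.11 and C8-C2 with a bond order of 2.52. N9-C8 stands at 22% of its change in bond order, and N1-C2 stands at 24% of its change in bond order. At the transition state, N1-C2 and N9-C8 are about equally far along, with a synchronicity of 0.97 at the transition state. N9-C8 makes up 33% of the stretching of the two forming bonds in the imaginary mode, while N1-C2 makes up 67% of the stretching of the two forming bonds in the imaginary mode. On average the two forming bonds stand at 23% of their change in bond order at the transition state. The blind forecast that the transition state would be central does not hold: the saddle point is early.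

The charges on the atoms of one forming bond come next. Partner A enters with a charge of -0.25 e on N9 at the reactant end of the path and reaches the saddle point with a charge of -0.18 e on N9 at the transition state. Partner B enters with a charge of -0.25 e on C8 at the reactant end of the path and reaches the saddle point with a charge of -0.20 e on C8 at the transition state.

What remains is the energy of the step. The level is ωB97M-V/def2-TZVP//B3LYP-D3(BJ)/def2-SVP in the gas phase, the energies are given in electronic energy and a barrier is counted from the complex of the two partners, unless something else is named. Among the frontier orbitals, partner A has the HOMO of partner A at -6.4 eV at B3LYP-D3(BJ)/def2-SVP and the LUMO of partner A at -1.3 eV at B3LYP-D3(BJ)/def2-SVP. Partner B has the HOMO of partner B at -7.3 eV at B3LYP-D3(BJ)/def2-SVP and the LUMO of partner B at 1.3 eV at B3LYP-D3(BJ)/def2-SVP. Between the two partners, the gap from the HOMO of partner A to the LUMO of partner B at B3LYP-D3(BJ)/def2-SVP, 7.7 eV, is larger than the gap from the HOMO of partner B to the LUMO of partner A at B3LYP-D3(BJ)/def2-SVP, 6.1 eV. Bending both partners into place has its price: the electronic distortion energy of partner B at B3LYP-D3(BJ)/def2-SVP in the gas phase, 8.1 kcal/mol, is smaller than that of partner A, 18.5 kcal/mol. Once they are bent, the pair has an electronic interaction energy of -12.5 kcal/mol between the two distorted partners at the transition state at B3LYP-D3(BJ)/def2-SVP in the gas phase. The step as a whole comes with a reaction energy that comes to -67.4 kcal/mol in electronic energy between the minima at the two ends of the path at ωB97M-V/def2-TZVP//B3LYP-D3(BJ)/def2-SVP in the gas phase.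

The height of the climb is the last question. With the saddle point and the minima on both sides kept as optimised at B3LYP-D3(BJ)/def2-SVP, the barrier in electronic energy above the complex of the two partners in the gas phase comes to 20.6 kcal/mol at B3LYP-D3(BJ)/def2-SVP, 23.1 kcal/mol at M06-2X/6-31G(d), 26.6 kcal/mol at M06-2X/def2-TZVP, 20.6 kcal/mol at PBE0-D3(BJ)/def2-TZVP and 24.1 kcal/mol at ωB97M-V/def2-TZVP. The blind forecast of 26.0 kcal/mol for the barrier in electronic energy above the complex of the two partners at ωB97M-V/def2-TZVP//B3LYP-D3(BJ)/def2-SVP in the gas phase was 1.9 kcal/mol too high, which counts as a hit.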